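The question is how high the barrier lies on each of the two ring openings of one four-membered ketone, the E-alkene path and the Z-alkene path, and what can be said about their transition states.

The reactant is `O=[C:1]1[CH:3]=[C:7](Cl)[C@H:4]1Oc1ccccc1` on the E-alkene path and its mirror image `O=[C:1]1[CH:3]=[C:7](Cl)[C@@H:4]1Oc1ccccc1` on the Z-alkene path. The hand drawn is arbitrary, since either enantiomer can take either path. C1 is the carbonyl carbon of the ring, and its ring neighbours are C3 and C4. C3 carries one hydrogen. C4 is the stereocentre and carries one hydrogen and the phenoxy group. C7 carries the chlorine and is joined to C3 by the ring double bond.

The same bonds change on both paths, as in `O=[C:1]1[CH:3]=[C:7](Cl)[C@H:4]1Oc1ccccc1>>O=[C:1]=[CH:3]/[C:7](Cl)=[CH:4]\Oc1ccccc1`. C1-C4 breaks and the ring opens to a ketene. C1-C3 rises to a double bond, C7-C4 rises to a double bond, and C3-C7 drops to a single bond. The fork lies in the geometry of the new alkene. In `O=[C:1]=[CH:3]/[C:7](Cl)=[CH:4]\Oc1ccccc1` the phenoxy group stands cis to C3 across C7-C4, and in `O=[C:1]=[CH:3]/[C:7](Cl)=[CH:4]/Oc1ccccc1` it stands trans to C3.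

The forecaster reasoned that this four-membered opening should run by conrotation. It reasoned, mistakenly, that the stereocentre at C4 would decide which way the phenoxy group turns, when in fact the group can turn inward or outward from either configuration. The forecaster inferred that this group would rotate inward on the E-alkene path and outward on the Z-alkene path. The forecaster thought that the oxygen lone pair of an outward group could feed into an electron-poor lobe of the breaking C1-C4 bond. It argued that an inward group would meet a filled-filled repulsion with the developing carbonyl. It pictured an inward group being pushed into the space of C3 and the ketene oxygen. The forecaster judged that the chlorine on C7 would affect both paths alike. It reasoned that the ketene carbonyl would temper the preference for the outward donor. The forecaster expected that the Z-alkene path would have the lower barrier. The forecaster guessed a size for the gap as well.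

Barriers are counted from the reactant at its lowest located minimum; unless something else is named they are given in electronic energy, in the gas phase, at ωB97M-V/def2-TZVP//B3LYP-D3(BJ)/def2-SVP. On the order of the two paths, the blind forecast that the Z-alkene path would have the lower barrier holds: the barrier in electronic energy above the reactant at its lowest located minimum at ωB97M-V/def2-TZVP//B3LYP-D3(BJ)/def2-SVP in the gas phase on the E-alkene path, 34.0 kcal/mol, is higher than that on the Z-alkene path, 24.3 kcal/mol. The blind forecast of 6.0 kcal/mol for the gap by which the Z-alkene path would lie below the other, both barriers taken in electronic energy above the reactant at its lowest located minimum at ωB97M-V/def2-TZVP//B3LYP-D3(BJ)/def2-SVP in the gas phase, came out 3.7 kcal/mol too small.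

The Z-alkene path is favoured over the E-alkene path, of the paths computed, and the barrier in electronic energy above the reactant at its lowest located minimum at ωB97M-V/def2-TZVP//B3LYP-D3(BJ)/def2-SVP in the gas phase of the Z-alkene path lies 9.7 kcal/mol below that of the E-alkene path.

Next comes the transition state on each path, where C1-C4 is the bond to look at. The bond orders are of Wiberg's kind, in the IAO basis, at B3LYP-D3(BJ)/def2-SVP. The transition state is central in both paths. For the breaking bond, the two paths are about the same in the C1-C4 distance and the share of its change in bond order that C1-C4 has made, all at the transition state.

Both products are ketenes, and the two differ across C7-C4 alone. For the separated products against the reactant, the reaction energy in electronic energy between the separate, relaxed molecules of the two sides at ωB97M-V/def2-TZVP//B3LYP-D3(BJ)/def2-SVP in the gas phase on the E-alkene path, -2.4 kcal/mol, is lower than that on the Z-alkene path, -0.8 kcal/mol.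

Last, the geometry optimisations carry barriers of their own, and the barrier in electronic energy above the reactant at its lowest located minimum at B3LYP-D3(BJ)/def2-SVP in the gas phase on the E-alkene path, 30.4 kcal/mol, is higher than that on the Z-alkene path, 19.9 kcal/mol.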